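`C[S@@:3]([CH2:4][CH:1]=[CH2:5])=[N:8]S(=O)(=O)c1cc(F)cc(F)c1`

S3 carries a methyl group, a double bond to N8, and an allyl chain that runs from C4 through C1 to the terminal C5. C5 ends that chain in a double bond to C1. N8 carries a sulfonyl group, and the sulfonyl group holds a phenyl ring with two fluorine atoms.

Drawn in full, the step is `C[S@@:3]([CH2:4][CH:1]=[CH2:5])=[N:8]S(=O)(=O)c1cc(F)cc(F)c1>>C[S:3][N:8](S(=O)(=O)c1cc(F)cc(F)c1)[CH2:5][CH:1]=[CH2:4]`. 

As drawn, from left to right, this step is a [2,3] rearrangement of an allyl sulfilimine to an N-allyl sulfenamide.

Which bonds change? C5-N8 forms and C4-S3 breaks, while C1-C4 rises to a double bond and C5-C1 drops to a single bond.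

How high should the climb be? The forecaster reasoned that the allyl carbon-sulfur bond was weak and easy to start breaking. The forecaster expected N8 to stay nucleophilic enough to attack C5 despite the tempering sulfonyl group. The forecaster pictured bond breaking and bond forming as synchronous.

And how much energy should the step release? The forecaster reasoned that a weak carbon-sulfur bond and a dative sulfur-nitrogen bond would give way to a strong carbon-nitrogen bond and a genuine sulfur-nitrogen single bond. It expected the sulfonyl group to stabilize the sulfilimine somewhat and to reduce the energy released. It still expected a clearly downhill step.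

Now the climb itself. Here the level is ωB97M-V/def2-TZVP//B3LYP-D3(BJ)/def2-SVP in the gas phase, energies are told in electronic energy and a barrier is measured from the reactant at its lowest located minimum, save where something else is named. The calculation finds a barrier of 21.9 kcal/mol at ωB97M-V/def2-TZVP//B3LYP-D3(BJ)/def2-SVP in the gas phase, in electronic energy, above the reactant at its lowest located minimum. The blind forecast of 21.0 kcal/mol for the barrier in electronic energy above the reactant at its lowest located minimum at ωB97M-V/def2-TZVP//B3LYP-D3(BJ)/def2-SVP in the gas phase came out 0.9 kcal/mol too low, which counts as a hit.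

What becomes of that barrier in other kinds of energy? Zero-point energy enters first, with a barrier of 21.4 kcal/mol at ωB97M-V/def2-TZVP//B3LYP-D3(BJ)/def2-SVP in the gas phase, in electronic energy with zero-point energy, above the reactant at its lowest located minimum. Enthalpy comes next, with a barrier of 21.0 kcal/mol at ωB97M-V/def2-TZVP//B3LYP-D3(BJ)/def2-SVP in the gas phase, in enthalpy, above the reactant at its lowest located minimum. Free energy then brings a barrier of 22.2 kcal/mol at ωB97M-V/def2-TZVP//B3LYP-D3(BJ)/def2-SVP in the gas phase, in free energy (harmonic, 1 atm), above the reactant at its lowest located minimum.

The treatment of low modes after Grimme gives each vibration an entropy between that of a harmonic oscillator and that of a free rotor, closer to the rotor the softer the vibration, while zero-point energy and enthalpy stay harmonic. This treatment yields a barrier of 21.9 kcal/mol at ωB97M-V/def2-TZVP//B3LYP-D3(BJ)/def2-SVP in the gas phase, in free energy (low modes after Grimme, 1 atm), above the reactant at its lowest located minimum.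

The standard state is the remaining variation. The harmonic free energy there shows a barrier of 22.2 kcal/mol at ωB97M-V/def2-TZVP//B3LYP-D3(BJ)/def2-SVP in the gas phase, in free energy (harmonic, 1 M), above the reactant at its lowest located minimum. The Grimme treatment there shows a barrier of 21.9 kcal/mol at ωB97M-V/def2-TZVP//B3LYP-D3(BJ)/def2-SVP in the gas phase, in free energy (low modes after Grimme, 1 M), above the reactant at its lowest located minimum.

Where does the step lead? The path ends with a -21.4 kcal/mol reaction energy at ωB97M-V/def2-TZVP//B3LYP-D3(BJ)/def2-SVP in the gas phase, in electronic energy, between the minima at the two ends of the path. The geometry method gives a -29.3 kcal/mol reaction energy at B3LYP-D3(BJ)/def2-SVP in the gas phase, in electronic energy, between the minima at the two ends of the path. Reactant and product also show a -18.2 kcal/mol reaction energy at ωB97M-V/def2-TZVP//B3LYP-D3(BJ)/def2-SVP in the gas phase, in electronic energy, between the reactant and the product, each at its lowest located minimum. The blind forecast of -18.0 kcal/mol for the reaction energy in electronic energy between the reactant and the product, each at its lowest located minimum at ωB97M-V/def2-TZVP//B3LYP-D3(BJ)/def2-SVP in the gas phase came out 0.2 kcal/mol too high, which counts as a hit.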